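In `N[CH:4]=O.[H]/[N:3]=[CH:7]/[C:5](N)=[C:8]=C>>C=[C:8]([C:4](N)=O)/[C:5](N)=[CH:7]\[NH2:3]`, C4 carries an amino group, a doubly bonded oxygen and H4, and C5 carries an amino group between C7 and C8. What changes in this step is this: a carbon-carbon bond forms, a hydrogen-nitrogen bond forms, a carbon-hydrogen bond breaks, a carbon-carbon single bond becomes a double bond, a carbon-carbon double bond becomes a single bond and a carbon-nitrogen double bond becomes a single bond; the class of this step holds steps that start from two molecules, taken from a public data set and computed anew, that share one pattern of such changes with it. The class takes in which changing bonds share an atom and leaves out all else in a structure; in size the members go up to 9 non-hydrogen atoms.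

What are the two molecules? `N[CH:4]=O` is formamide, and C4 is its carbonyl carbon. `[H]/[N:3]=[CH:7]/[C:5](N)=[C:8]=C` is an open chain. Its N3 carries one hydrogen and is doubly bonded to C7, which carries one hydrogen and is joined to C5. C5 is doubly bonded to C8, the central carbon of an allene with a methylene end.

Which bonds change, and between which atoms? H4 passes from C4 to N3: C4-H4 breaks and N3-H4 forms. C4-C8 forms, joining the formamide carbon to the central allene carbon. N3-C7 drops to a single bond, C5-C7 rises to a double bond, and C5-C8 drops to a single bond. At the saddle point the reacting atoms form a ring of six atoms.

What is new in the product? `C=[C:8]([C:4](N)=O)/[C:5](N)=[CH:7]\[NH2:3]` has an amide group on C8, with C4 as its carbon, and an amino group on C7, with N3 as its nitrogen, now bearing H4.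

On geometries from B3LYP-D3(BJ)/def2-SVP throughout: electronic energies in the gas phase, with barriers from the separated molecules.

This step's barrier reads 24.5 kcal/mol at B3LYP-D3(BJ)/def2-SVP and 33.4 kcal/mol at ωB97M-V/def2-TZVP, a move by +8.9 kcal/mol. The 51 steps of its class computed alike show +7.4 kcal/mol in the median for that change, eight of ten between +6.2 kcal/mol and +9.9 kcal/mol: this step lies inside that span. The barrier at ωB97M-V/def2-TZVP of a next step computed alike is estimated by its barrier at B3LYP-D3(BJ)/def2-SVP with the class's median added, give or take 2.5 kcal/mol: the sum lay that near in eight of ten or more of the steps counted. 8.9 kcal/mol is this step's miss with nothing added, 1.5 kcal/mol its miss with the median added (24.5 kcal/mol gives 31.9 kcal/mol, against 33.4 kcal/mol at ωB97M-V/def2-TZVP); the second is within the allowance. This step is itself among the 51 steps counted.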